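Exam question: for the step `O=[N+]([O-])c1cc[c:8]([S@@+:4]([CH2-:2])[CH2:7][CH3:3])cc1>>O=[N+]([O-])c1cc[c:8]([S:4][CH3:2])cc1.[CH2:7]=[CH2:3]`, trace the path from the reactant end to the product end and state where the transition state lies, how high the barrier is and how the changing bonds run against one another.

At the reactant end of the path stands the ylide `[CH2-:2][S@@+:4]([CH2:7][CH3:3])[c:8]1ccc([N+](=O)[O-])cc1`, with every bond as drawn. S4 carries a formal positive charge and three groups: the methylene carbon C2, which bears the formal negative charge; the ethyl group, joined through C7, with C3 as its methyl end; and the six-membered benzene ring, joined through C8, which bears the nitro group on the ring carbon opposite C8. H3 is one of the hydrogens on C3, and through S4 the carbon C2 stands three bonds from C3.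

The drawn products are `[CH3:2][S:4][c:8]1ccc([N+](=O)[O-])cc1` and `[CH2:7]=[CH2:3]`. Comparing the two sides, H3-C2 forms, H3-C3 breaks and C7-S4 breaks, while C3-C7 rises to a double bond. S4 keeps C2 and C8, C2 ends as a methyl group on S4, and C7 and C3 leave as the alkene. As drawn, from left to right, this step is an alpha',beta elimination of a free sulfonium ylide over five centres, the ylide carbon taking the beta hydrogen, giving an alkene and a sulfide.

Two conventions cover all that comes next. Unless something else is named, an energy here is an electronic energy at B3LYP-D3(BJ)/def2-SVP in the gas phase, and a barrier is counted from the minimum at the reactant end of the path. By bond order is meant the Wiberg bond order in the IAO basis.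

The atoms to watch are H3, C2, C3, C7 and S4. 25% into the stretch of the path in which the bonds change, the electronic energy at B3LYP-D3(BJ)/def2-SVP in the gas phase stands at 7.5 kcal/mol above the minimum at the reactant end of the path; H3-C2 is 2.26 Å long (bond order 0.06), H3-C3 is 1.12 Å long (0.90), C7-S4 is 2.01 Å long (0.67).

Where does the transition state lie? The transition state lies at 57% of the stretch of the path in which the bonds change. How high is that saddle point? The calculation finds a barrier in electronic energy above the minimum at the reactant end of the path at B3LYP-D3(BJ)/def2-SVP in the gas phase that comes to 12.3 kcal/mol. Right beside it stands a barrier in electronic energy above the minimum at the reactant end of the path at ωB97M-V/def2-TZVP//B3LYP-D3(BJ)/def2-SVP in the gas phase that comes to 20.6 kcal/mol.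

By bond order, how far have the reacting bonds come at that saddle point? The three forming and breaking bonds have made 33% of their change in bond order at the transition state, on average: by that measure (under 40% early, over 60% late) it is early; where it lies on the way, in per cent of the stretch, is another measure.

Do the two bonds at H3, H3-C2 and H3-C3, change together or one after the other? Along the path H3-C3 and H3-C2 change together. Where do they stand against each other at the saddle point? At the transition state, H3-C3 and H3-C2 are about equally far along. And where does C7-S4 stand against each of them there? At the transition state, H3-C2 is less advanced than C7-S4, and at the transition state, C7-S4 is further along than H3-C3.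

Now H3, C2, C3, C7 and S4 once more. 98% into the stretch of the path in which the bonds change, the electronic energy at B3LYP-D3(BJ)/def2-SVP in the gas phase stands at 23.4 kcal/mol below the minimum at the reactant end of the path; H3-C2 is 1.10 Å long (bond order 0.91), H3-C3 is 2.08 Å long (0.04), C7-S4 is 2.63 Å long (0.08). At 98% of that stretch the path is not yet at its end: the energy there lies 12.6 kcal/mol above the minimum at the product end of the path. The calculation gives a reaction energy in electronic energy between the minima at the two ends of the path at B3LYP-D3(BJ)/def2-SVP in the gas phase that comes to -36.0 kcal/mol.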